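This case begins with a forecaster who had the two structures, the bonds that change, the level and the medium in view, and no number of the calculation. The reaction as drawn is `FC(F)(F)[C:2]#[N+:4][S-:8].COC(=O)[C:3]#[C:7]C(F)(F)F>>COC(=O)[c:3]1[s:8][n:4][c:2](C(F)(F)F)[c:7]1C(F)(F)F`. As drawn, from left to right, this step is a 1,3-dipolar cycloaddition of a nitrile sulfide to an alkyne. Partner A is `FC(F)(F)[C:2]#[N+:4][S-:8]`, which bears C2, N4 and S8, and partner B is `COC(=O)[C:3]#[C:7]C(F)(F)F`, which bears C3 and C7. C2 bears a trifluoromethyl group, C7 bears another, and C3 bears the ester group. Two bonds form, C2-C7 and S8-C3. The product as drawn holds a five-membered ring. In that product, C2-N4 and C7-C3 are ring bonds.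

The forecaster reasoned that the triple bonds would relax into ring bonds and that the step should be strongly downhill. The forecaster concluded that the transition state should lie on the reactant side of the path and be early.

For the barrier, the forecaster thought that the trifluoromethyl group on C2 would make the dipole electron-poor. The ester and trifluoromethyl groups of the alkyne were expected to make it very electron-poor. Two such partners should pair their frontier orbitals less than ideally, and that would push the barrier up. The forecaster also reasoned that a poorly stabilised nitrile sulfide would bring a low intrinsic barrier. The forecaster judged that its figure should come from balancing these two effects.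

For the geometry, the forecaster expected the two forming bonds to be unequal. Large, soft sulfur should form long bonds, so S8-C3 would be the longer distance even at comparable bond formation. The forecaster also thought that the carbon terminus would lead, since the carbon-carbon bond would be the stronger interaction. Both bonds were expected to stay far from their final lengths.

For the energies, unless something else is named, an energy here is an electronic energy at M06-2X/def2-TZVP on geometries from B3LYP-D3(BJ)/def2-SVP in the gas phase, and a barrier is counted from the complex of the two partners. Overall the calculation gives a reaction energy of -93.7 kcal/mol in electronic energy between the minima at the two ends of the path at M06-2X/def2-TZVP//B3LYP-D3(BJ)/def2-SVP in the gas phase. The step has a barrier in electronic energy above the complex of the two partners at M06-2X/def2-TZVP//B3LYP-D3(BJ)/def2-SVP in the gas phase that comes to 7.5 kcal/mol. The blind forecast of 14.0 kcal/mol for the barrier in electronic energy above the complex of the two partners at M06-2X/def2-TZVP//B3LYP-D3(BJ)/def2-SVP in the gas phase was 6.5 kcal/mol too high.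

Reshaping each partner for the saddle point has a price: the electronic distortion energy of partner B at B3LYP-D3(BJ)/def2-SVP in the gas phase, 8.4 kcal/mol, is larger than that of partner A, 7.3 kcal/mol. The same geometry carries an electronic interaction energy of -15.0 kcal/mol between the two distorted partners at the transition state at B3LYP-D3(BJ)/def2-SVP in the gas phase.

The optimised saddle point has C2-C7 measuring 2.56 Å at the transition state. The forecast of 2.25 Å for C2-C7 was 0.31 Å too short. Turning to the bond to sulfur, the structure has S8-C3 measuring 2.65 Å. The forecast of 2.60 Å for S8-C3 was 0.05 Å too short, which counts as a hit. The finished ring has C2-C7 measuring 1.44 Å at the product end of the path and S8-C3 measuring 1.72 Å.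

For how far the bonds have come, by bond order is meant the Wiberg bond order in the IAO basis, by charge the IAO charge, at B3LYP-D3(BJ)/def2-SVP. On charge, partner A has given up 0.11 e of charge at the transition state, and partner B has taken up 0.11 e of charge at the transition state. The forming bonds carry a C2-C7 bond order of 0.15 at the transition state and an S8-C3 bond order of 0.20. C2-C7 has made 12% of its change in bond order, and S8-C3 has made 16% of its change in bond order. At the transition state, S8-C3 and C2-C7 are about equally far along. Along the path the bonds change in one stage. As to the place of this saddle point on the path, the blind forecast that the transition state would be early holds: this is an early transition state.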